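The formyl member: `[CH:8]#[N+:5][NH-:2].C[C:4](C)=[CH:7]C=O>>C[C:4]1(C)[CH:8]=[N:5][NH:2][C@H:7]1C=O`. The methoxycarbonyl member: `[CH:8]#[N+:5][NH-:2].COC(=O)[CH:7]=[C:4](C)C>>COC(=O)[C@@H:7]1[NH:2][N:5]=[CH:8][C:4]1(C)C`.

The two reactions shown share their class: either one, taken from left to right as drawn, is a 1,3-dipolar cycloaddition of a nitrile imine to an alkene.

Same in both members: the left-hand side holds two molecules, and one of them is the nitrile imine `[CH:8]#[N+:5][NH-:2]`, with C8 triple-bonded to N5, N5 carrying the formal plus charge and N2 the formal minus charge. The other molecule is an alkene with a C4-C7 double bond; C4 bears two methyl groups, and C7 bears one hydrogen and the group that varies. The right-hand side of each reaction is a single molecule, a five-membered ring running C4, C8, N5, N2, C7. Two bonds are new there: C8-C4 and N2-C7. No atom pair loses its bond, and the formal charges are gone. C4-C7 drops to a single bond, and C8-N5, triple on the left, is double on the right. The one change between the members is the group on C7: a formyl group in the formyl member, a methoxycarbonyl group in the methoxycarbonyl member. On the left-hand side it sits directly on C7, an alkene carbon; on the right-hand side it sits on the same atom, now a ring carbon bonded to N2 and C4, so it stands on an atom whose bonds change.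

A reaction energy is, for both members, the difference between the separate, relaxed molecules of the two sides, left-hand side subtracted from right-hand side; neither the kind of energy nor the level changes: each number is an electronic reaction energy at B3LYP-D3(BJ)/def2-SVP; reactants and products keep their gas-phase structures, and the solvent model is applied to these in a single-point calculation; reaction energies are ranked with their signs, the more negative being the lower, and not ranked at 1.0 kcal/mol or less apart.

The formyl member has a reaction energy of -55.4 kcal/mol in the gas phase, the methoxycarbonyl member one of -57.1 kcal/mol; the two differ by 1.7 kcal/mol, with the methoxycarbonyl member the lower.

The formyl member's reaction energy in a conductor-like polarizable continuum model of acetonitrile amounts to -54.0 kcal/mol, the methoxycarbonyl member's to -55.7 kcal/mol; the difference comes to 1.7 kcal/mol, and the lower value belongs to the methoxycarbonyl member.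

Run the methoxycarbonyl member's reaction forwards and the formyl member's backwards, on paper: the energy of that exchange is the methoxycarbonyl member's reaction energy less the formyl member's.

On going from the gas phase to the conductor-like model of acetonitrile the reaction energy of the formyl member shifts by +1.4 kcal/mol, the one of the methoxycarbonyl member by +1.4 kcal/mol; the difference is -1.7 kcal/mol both times: unchanged to the tenth.

For this class the count runs over 149 pairs, which draw on 178 reactions: a reaction energy shifts by 1.1 kcal/mol in the median, a difference by 0.8 kcal/mol (sizes only); eight in ten differences change by 1.2 kcal/mol at most; a lower member is named in the gas phase in 101 pairs; in the conductor-like model of acetonitrile that member stays lower in 87, gives way in none, and the call is too close in 14; that count includes this pair.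

In the case of one more pair from this class, no correction is applied: the difference in the gas phase is taken over in the conductor-like model of acetonitrile, and eight times out of ten that misses by 1.2 kcal/mol or less; the ranking is kept in 87 of 101 ranked pairs; for a single reaction energy the median shift is 1.1 kcal/mol, above the difference's 0.8 kcal/mol yet under two times that; agreement between the two settings is counted; the accuracy of the continuum model is a separate matter.

The rule holds exactly here: the difference is the same to the tenth at both settings; the ranking is the same both times: the methoxycarbonyl member lies lower in the gas phase and in the conductor-like model of acetonitrile.

How often such an estimate holds was counted on some computed cases of the class; for further cases it may hold less often.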